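Here is today's case, drawn with its labels: `C[CH:5]=[N+:8]=[N-:4].c1ccc(CC[C:3]#[CH:6])cc1>>C[C@@H:5]1[N:8]=[N:4][CH:6]=[C:3]1CCc1ccccc1`. The forecaster thought at once of a nucleophilic dipole meeting an alkyne. As drawn, from left to right, this step is a 1,3-dipolar cycloaddition of a diazo compound to an alkyne. To keep the atoms straight, note that partner A is `C[CH:5]=[N+:8]=[N-:4]`, which bears N4, C5 and N8, and partner B is `[CH:6]#[C:3]CCc1ccccc1`, which bears C3 and C6.

Let us read the structures together. In partner A, C5 carries a methyl group and a hydrogen, and it is bonded to N8, which is bonded to N4 at the far end of the chain. In partner B, C3 and C6 are the two ends of the triple bond: C6 carries a hydrogen, and C3 carries a two-carbon chain that ends in a phenyl ring. What has to happen to reach the product, `C[C@@H:5]1[N:8]=[N:4][CH:6]=[C:3]1CCc1ccccc1`? Two bonds form, C5-C3 and N4-C6, and they close a ring of five atoms: C5, N8, N4, C6 and C3. In that ring C5-N8 drops to a single bond, while C3-C6 and N8-N4 are drawn as double bonds. C5 keeps its methyl group and its hydrogen, and C3 keeps its chain.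

So what did the forecaster make of these atoms? It reasoned that the highest orbital density of the dipole should sit on its carbon end. From there it expected C5-C3 to be the shorter of the two new bonds at the transition state, and it expected N4-C6 to be the longer.

And the barrier? The forecaster reasoned that an alkyne with only an alkyl substituent should give a barrier above those of additions to electron-poor alkynes. The forecaster argued that counting free energy from separated molecules should add an entropic penalty for a step that joins two molecules. The forecaster judged that these two points should set its number for the barrier.

What about the look of the transition state? The forecaster pictured a strongly exergonic step, and it expected only partial bending of the alkyne. It concluded that the transition state should be early.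

Now you can open the calculation and go through it one item at a time. Take the carbon-carbon bond that joins the two partners. The optimised structure has C5-C3 measuring 2.27 Å at the transition state. On this distance, the forecast of 2.22 Å for C5-C3 is 0.05 Å shorter than the calculated value and counts as a hit. For scale, take C5-C3 measuring 1.50 Å at the product end of the path.

And the nitrogen-carbon bond on the other side of the ring? The calculation has N4-C6 measuring 2.32 Å at the transition state. The forecast of 2.42 Å for N4-C6 is 0.10 Å longer than the calculated value and counts as a hit. Set that beside N4-C6 measuring 1.43 Å at the product end of the path.

Next comes a second measure. The bond orders are of Wiberg's kind, in the IAO basis and the charges are IAO charges, at B3LYP-D3(BJ)/def2-SVP. How far has the bonding come? The bond order of C5-C3 at the transition state, 0.29, and that of N4-C6, 0.26, are about the same. In the three bonds already drawn in the partners, the same structure shows a bond order of 1.30 for C5-N8 at the transition state, a bond order of 2.57 for C3-C6 and a bond order of 2.28 for N8-N4. Along the new bonds, C5-C3 has covered 29% of the way to its product bond order, and N4-C6 has covered 23% of the way to its product bond order. On average the two forming bonds stand at 26% of their change in bond order. Regarding the look of the transition state, the blind forecast that the transition state would be early holds: this is an early transition state. Along the path the bonds change in one stage.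

Which way does charge move between the partners? Partner A has given up 0.10 e of charge at the transition state, and partner B has taken up 0.10 e of charge at the transition state. At the carbon end of partner A, the calculation sets -0.24 e on C5 at the reactant end of the path beside -0.13 e on C5 at the transition state. At the terminal carbon of partner B, you read -0.24 e on C6 at the reactant end of the path beside -0.27 e on C6 at the transition state.

Now you need the convention for the energies. The setting, unless another is named: free energy (low modes after Grimme, 1 atm), ωB97M-V/def2-TZVP//B3LYP-D3(BJ)/def2-SVP, the gas phase, with a barrier measured from the separated molecules.

What does it cost to bring each partner to its transition-state shape? The electronic distortion energy of partner A at B3LYP-D3(BJ)/def2-SVP in the gas phase, 16.3 kcal/mol, is larger than that of partner B, 9.6 kcal/mol. Next to those costs stands an electronic interaction energy of -13.4 kcal/mol between the two distorted partners at the transition state at B3LYP-D3(BJ)/def2-SVP in the gas phase.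

Where does the whole step end? It carries a reaction energy that comes to -39.6 kcal/mol between the separate, relaxed molecules of the two sides, in free energy (low modes after Grimme, 1 atm) at ωB97M-V/def2-TZVP//B3LYP-D3(BJ)/def2-SVP in the gas phase.

That leaves the barrier itself, and you take it in two counts. The electronic count is a barrier that comes to 12.4 kcal/mol above the separated molecules, in electronic energy at B3LYP-D3(BJ)/def2-SVP in the gas phase. The free-energy count is a barrier that comes to 29.3 kcal/mol above the separated molecules, in free energy (low modes after Grimme, 1 atm) at ωB97M-V/def2-TZVP//B3LYP-D3(BJ)/def2-SVP in the gas phase. The blind forecast of 26.0 kcal/mol for the barrier in free energy (low modes after Grimme, 1 atm) above the separated molecules at ωB97M-V/def2-TZVP//B3LYP-D3(BJ)/def2-SVP in the gas phase lies 3.3 kcal/mol under the calculated value.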